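`COC(=O)c1ccc([CH2:2][S:8][S@@:4](C)=[O:9])cc1`

A methylene carbon, C2, stands between a benzene ring and a sulfur atom, S8, in the reactant of the step `COC(=O)c1ccc([CH2:2][S:8][S@@:4](C)=[O:9])cc1>>COC(=O)c1ccc([CH:2]=[S:8])cc1.C[S:4][OH:9]`. The step drawn here, read from left to right, is a syn elimination of a thiosulfinate over five centres, giving a thiocarbonyl compound and a sulfenic acid. Para to C2 on that ring sits a methyl ester group. S8 carries only C2 and a second sulfur atom, S4. S4 carries S8, a methyl group and O9, drawn with a sulfur-oxygen double bond, and its configuration is specified in the drawing. C2 bears two hydrogens, one of them H2. O9 is bonded to S4 alone and bears no hydrogen. Along the chain from H2 to O9 lie C2, S8 and S4. The step has one reactant and two products. H2-C2 breaks and H2-O9 forms, and S8-S4 breaks as well, which separates the two products. At the saddle point the reacting atoms form a ring of five atoms. In the thiocarbonyl compound C2-S8 rises to a double bond; S8 is now a terminal sulfur, and C2 bears the aryl ring and one hydrogen. In the sulfenic acid S4-O9 drops to a single bond; S4 bears the methyl group and O9, and O9 bears the former H2. Measured from the reactant at its lowest located minimum, the two barriers share one level, B3LYP-D3(BJ)/def2-SVP in the gas phase, which also gave geometries and harmonic frequencies; in this class one molecule passes through the saddle point. No vibration is ever at rest; what all of them keep at absolute zero is the zero-point energy, and its change enters the barrier. -3.7 kcal/mol: that is the correction of this step, whose barrier is 14.9 kcal/mol in electronic energy and 11.2 kcal/mol with zero-point energy. Over 32 counted steps of the class: a median correction of -3.6 kcal/mol, -3.7 kcal/mol to -3.3 kcal/mol for four in five; this step's correction lies at the lower end of that range. Taking 3.6 kcal/mol off the electronic barrier of each of these steps gave the one with zero-point energy to within 0.3 kcal/mol in at least four cases in five: the margin to keep. Tried on this step: 14.9 kcal/mol with 3.6 kcal/mol taken off comes to 11.3 kcal/mol; the calculation gives 11.2 kcal/mol: 0.1 kcal/mol off, inside the margin. A basis as small as def2-SVP describes oxidised sulfur poorly. B3LYP-D3(BJ)/def2-SVP puts this step's electronic barrier too low: on the same geometries ωB97M-V/def2-TZVP gives 25.4 kcal/mol.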